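Student: I have a diazo compound and an alkyne in front of me; what can I read off their structures, and what does the calculation add?

Tutor: Let us take the two structures in turn and look at the groups beside the reacting atoms. In `CC(C)(C)[CH:5]=[N+:9]=[N-:4]` a tert-butyl group sits on C5, the carbon end of the diazo chain, and that carbon also bears one hydrogen. N9, in the middle of the chain, carries the formal positive charge, and N4, at its far end, carries the formal negative charge. In `N#CC[C:1]#[CH:7]` the triple bond runs between C1 and C7: C1 bears a methylene group that carries a cyano group, and C7 bears one hydrogen. Written as one line, the step is `CC(C)(C)[CH:5]=[N+:9]=[N-:4].N#CC[C:1]#[CH:7]>>CC(C)(C)[C@@H:5]1[N:9]=[N:4][CH:7]=[C:1]1CC#N`. The step drawn here, read from left to right, is a 1,3-dipolar cycloaddition of a diazo compound to an alkyne. Two molecules stand on the left of the arrow and one stands on the right, a ring of five atoms made up of C5, N9, N4, C7 and C1. Two bonds are new on the product side: C5-C1 joins the two carbons that bear the groups, and N4-C7 joins the two chain ends. C5-N9, drawn double on the left, drops to a single bond. C1-C7, a triple bond on the left, drops to a double bond. Both formal charges are gone on the right, and C5 is drawn as a stereocentre there. Each reaction energy is the difference between the separate, relaxed molecules of the two sides: what the product side has, less what the reactant side has; energies, geometries and harmonic frequencies alike come from B3LYP-D3(BJ)/def2-SVP, gas phase; the class is one in which two molecules become one. In electronic energy the reaction energy is -58.3 kcal/mol, with zero-point energy -53.2 kcal/mol: this step's correction comes to +5.1 kcal/mol. Every vibration keeps some energy even at absolute zero, its zero-point energy; two molecules end as one, so free motion has turned into further vibrations, and the product side holds more zero-point energy. Over 22,029 computed steps of every class in which two molecules become one (up to 28 non-hydrogen atoms), the correction has a median of +4.5 kcal/mol, and four in five lie between +3.4 kcal/mol and +5.6 kcal/mol; so a step of no known class is estimated by its electronic reaction energy plus 4.5 kcal/mol, with 1.1 kcal/mol as the margin. That margin comes from the classes counted, most of them cycloadditions, and holds less often outside them. Within the class, over 479 counted steps, the correction has its median at +4.5 kcal/mol; +3.7 kcal/mol to +5.4 kcal/mol holds four of five; the step told here stands inside that range. To estimate the reaction energy with zero-point energy of a further step of this class, add 4.5 kcal/mol to its electronic reaction energy and allow 0.9 kcal/mol (how far that range reaches from its median); what the margin covers is the correction's spread, not the error of a reaction energy. On this step the coarser rule gives -53.8 kcal/mol against -53.2 kcal/mol computed: 0.6 kcal/mol apart, inside the coarser rule's margin of 1.1 kcal/mol. With the class known, -58.3 kcal/mol plus 4.5 kcal/mol comes to -53.8 kcal/mol, which leaves 0.6 kcal/mol to the computed -53.2 kcal/mol, inside the class's margin of 0.9 kcal/mol; here the two rules come equally near.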